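I begin with the ring of five atoms in which the bonds change. Three of them come from `[CH:8]#[N+:1][O-:6]`: C8, N1 and O6. C8 carries one hydrogen and is triple-bonded to N1. N1 carries a formal plus charge and O6 a formal minus charge. The other two atoms come from `COC(=O)[C:7]1=[CH:3]CCC1=O`: C7 and C3, the ends of the ring double bond. C7 carries the ester group and stands next to the ring carbonyl group. C3 carries one hydrogen. I now have the two ends of the three-atom unit, C8 and O6, and the two ends of the double bond, C7 and C3. Each path makes two new bonds. I see two ways to pair these ends, and I write both down.

I take the methoxycarbonyl-bearing carbon at carbon path. I will call it the carbon path. Here C8-C7 forms and O6-C3 forms. C7-C3 drops to a single bond, and C8-N1 drops to a double bond. With labels, the step is `[CH:8]#[N+:1][O-:6].COC(=O)[C:7]1=[CH:3]CCC1=O>>COC(=O)[C@@:7]12C(=O)CC[C@@H:3]1[O:6][N:1]=[CH:8]2`. Its product is `COC(=O)[C@]12C=NO[C@H]1CCC2=O`.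

Next comes the methoxycarbonyl-bearing carbon at oxygen path, the oxygen path for short. Here C8-C3 forms and O6-C7 forms. C3-C7 drops to a single bond, and C8-N1 drops to a double bond. With labels, the step is `[CH:8]#[N+:1][O-:6].COC(=O)[C:7]1=[CH:3]CCC1=O>>COC(=O)[C@:7]12C(=O)CC[C@H:3]1[CH:8]=[N:1][O:6]2`. Its product is `COC(=O)[C@@]12ON=C[C@@H]1CCC2=O`.

Both paths start from the same two molecules. In both transition states, a carbonyl group conjugated with the reacting double bond is s-cis to that bond. That leaves me three questions. How do the new bonds stand at each saddle point? How high is each barrier? What sets the two saddle points apart?

I need my yardstick for bonds and charges now: the bond orders are of Wiberg's kind, in the IAO basis and the charges are IAO charges, at B3LYP-D3(BJ)/def2-SVP. I go to the carbon path. Its saddle point has 2.20 Å for C8-C7 and 2.20 Å for O6-C3 at the transition state of the methoxycarbonyl-bearing carbon at carbon path. Which of the two new bonds has come further? At the transition state of the methoxycarbonyl-bearing carbon at carbon path, O6-C3 and C8-C7 are about equally far along.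

I move to the oxygen path. Its saddle point has 2.07 Å for C8-C3 and 2.47 Å for O6-C7 at the transition state of the methoxycarbonyl-bearing carbon at oxygen path. I ask the same question here. At the transition state of the methoxycarbonyl-bearing carbon at oxygen path, C8-C3 is further along than O6-C7.

Where do these two structures stand between the starting molecules and the products? The transition state is early in both paths.

I turn to the energies. Energies are given in electronic energy at ωB97M-V/def2-TZVP//B3LYP-D3(BJ)/def2-SVP in the gas phase, unless something else is named, and a barrier is counted from the separated molecules. Now I compare the two barriers from their common zero. From the methoxycarbonyl-bearing carbon at carbon path to the methoxycarbonyl-bearing carbon at oxygen path the barrier in electronic energy above the separated molecules at ωB97M-V/def2-TZVP//B3LYP-D3(BJ)/def2-SVP in the gas phase goes up by 2.1 kcal/mol, from 11.3 kcal/mol to 13.4 kcal/mol. I can state the verdict: the methoxycarbonyl-bearing carbon at carbon path is favoured over the methoxycarbonyl-bearing carbon at oxygen path, of the paths computed.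

What differs at the two saddle points? I look at the charges, atom by atom. I start with C8. The charge on C8 at the transition state of the methoxycarbonyl-bearing carbon at carbon path, -0.10 e, is more positive than that at the transition state of the methoxycarbonyl-bearing carbon at oxygen path, -0.13 e. Then I go to O6. The charge on O6 at the transition state of the methoxycarbonyl-bearing carbon at carbon path, -0.30 e, is more negative than that at the transition state of the methoxycarbonyl-bearing carbon at oxygen path, -0.27 e.

The two carbons of the old double bond come next. The carbon path has -0.14 e on C7 at the transition state of the methoxycarbonyl-bearing carbon at carbon path and -0.03 e on C3. The oxygen path has -0.10 e on C7 at the transition state of the methoxycarbonyl-bearing carbon at oxygen path and -0.09 e on C3.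

I still have the two products to set side by side. The reaction energy in electronic energy between the separate, relaxed molecules of the two sides at ωB97M-V/def2-TZVP//B3LYP-D3(BJ)/def2-SVP in the gas phase on the methoxycarbonyl-bearing carbon at oxygen path, -41.7 kcal/mol, is higher than that on the methoxycarbonyl-bearing carbon at carbon path, -46.0 kcal/mol.

One question remains. How do the two barriers look at the level used for the geometries? The barrier in electronic energy above the separated molecules at B3LYP-D3(BJ)/def2-SVP in the gas phase on the methoxycarbonyl-bearing carbon at carbon path, 7.4 kcal/mol, and that on the methoxycarbonyl-bearing carbon at oxygen path, 7.8 kcal/mol, are about the same.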